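The question is which bonds change, in what sequence and at what energy cost, in the step `C=[C:1]=[C:3](C)C.C[CH2:4][NH:6]O>>C=[C:1]([C:3](C)(C)[NH:6]O)[CH2:4]C`.

Begin with the groups on the reacting atoms. C3 carries two methyl groups and is doubly bonded to C1, the central carbon of the allene, whose other neighbour is a methylene end. N6 carries a hydroxyl group and is bonded to C4, and C4 is the methylene of an ethyl group. In the drawn product C4 sits on C1 and N6 sits on C3. The hydroxyl group stays on N6, the methyl groups stay on C3, and the methylene end stays on C1 with its double bond as drawn. Two bonds therefore form, C4-C1 and N6-C3, and one breaks, C4-N6, while C3-C1 drops to a single bond. At the transition state the reacting atoms C1, C3, N6 and C4 make a ring of four atoms.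

For the answer, by bond order is meant the Wiberg bond order in the IAO basis.

The forecaster reasoned that a four-centre addition with no metal and no charge would be thermally forbidden. It expected the orbital mismatch of a square arrangement to dominate the barrier. The forecaster reasoned that the two methyl groups would let C3 bear positive charge better than C1. It thought that the hydroxyl group would make N6 a reasonable anion acceptor once C4 had left. From this it expected a strongly asynchronous path. C4 should slide toward C1 first while C4-N6 would stretch, and N6 should swing down onto C3 only afterwards. It expected the energy maximum to come with breaking and making heavily intertwined and with the forming bonds incomplete. The forecaster concluded that the transition state should sit midway between the two ends. It inferred that a closure of N6 on C3 lying mostly past the maximum would give two stages through a single transition state.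

The calculation can now be followed along the path, from the reactant end onward. The level is B3LYP-D3(BJ)/def2-SVP in the gas phase and the energies are given in electronic energy, unless something else is named; a barrier is counted from the complex of the two partners.

The first thing to fix is the energy maximum. Where on the path does the transition state lie? The transition state lies at 67% of the stretch of the path in which the bonds change. On the position of this saddle point, the blind forecast that the transition state would be central does not hold: judged by how far the bond changes have come, the transition state is late.

The ring of four atoms is the place to look at there. 67% into the stretch of the path in which the bonds change, the electronic energy at B3LYP-D3(BJ)/def2-SVP in the gas phase stands at 74.1 kcal/mol above the complex of the two partners; C4-C1 is 2.51 Å long (bond order 0.37), N6-C3 is 1.52 Å long (0.88), C4-N6 is 1.99 Å long (0.46). Now compare the three bonds of the ring with each other at this point. N6-C3 is further along than C4-C1 at the transition state, and at the transition state, C4-N6 is less advanced than N6-C3. For the remaining pair, at the transition state, C4-N6 is further along than C4-C1.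

How high is this saddle point? The calculation gives a barrier of 74.1 kcal/mol in electronic energy above the complex of the two partners at B3LYP-D3(BJ)/def2-SVP in the gas phase. Beside it stands a barrier of 77.1 kcal/mol in electronic energy above the complex of the two partners at ωB97M-V/def2-TZVP//B3LYP-D3(BJ)/def2-SVP in the gas phase. The blind forecast of 60.0 kcal/mol for the barrier in electronic energy above the complex of the two partners at B3LYP-D3(BJ)/def2-SVP in the gas phase lies 14.1 kcal/mol under the calculated value.

Next comes the sequence, read from the whole stretch and from more than one point. Which of the two new bonds moves first? N6-C3 is half changed at 22% of the stretch of the path in which the bonds change, and C4-C1 is half changed at 73% of that stretch. For the bond that breaks, C4-N6 is half changed at 66% of that stretch. Between the bond to nitrogen that forms and the one that breaks, along the path N6-C3 changes before C4-N6. As to the sequence of the two new bonds, the blind forecast that C4-C1 would change before N6-C3 along the path does not hold: along the path C4-C1 lags behind N6-C3.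

And the form of the path as a whole? The forecast that the path would run in two stages holds: the path runs in two stages through a single transition state, with no minimum between them.

What remains to look at is the far side of the barrier, with the same three bonds in view. 98% into the stretch of the path in which the bonds change, the electronic energy at B3LYP-D3(BJ)/def2-SVP in the gas phase stands at 28.6 kcal/mol above the complex of the two partners; C4-C1 is 2.00 Å long (bond order 0.88), N6-C3 is 1.47 Å long (0.96), C4-N6 is 2.37 Å long (0.04). At 98% of that stretch the path is not yet at its end: the energy there lies 55.8 kcal/mol above the minimum at the product end of the path. The whole step comes with a reaction energy of -27.2 kcal/mol in electronic energy between the minima at the two ends of the path at B3LYP-D3(BJ)/def2-SVP in the gas phase.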